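`C[N+:8](C)([C@@H:2](c1ccc(Br)cc1)[CH:5]=[CH2:4])[O-:3]>>C[N:8](C)[O:3][CH2:4]/[CH:5]=[CH:2]/c1ccc(Br)cc1`

`CC(C)[C@H:2]([CH:5]=[CH2:4])[N+:8](C)(C)[O-:3]>>CC(C)/[CH:2]=[CH:5]/[CH2:4][O:3][N:8](C)C`

As drawn, from left to right, either reaction is a [2,3]-Meisenheimer rearrangement of an allylic amine oxide.

What stays the same in the 4-bromophenyl member and the isopropyl member is the reacting core. Each starting molecule is built around a nitrogen, N8, that carries two methyl groups, the oxygen O3 and the carbon C2, with a formal positive charge on N8 and a formal negative charge on O3. C2 also bears a vinyl unit, in which C5 is double-bonded to the end carbon C4. In each reaction, the new bond C4-O3 forms and C2-N8 breaks. In the same step, C5-C2 rises to a double bond and C4-C5 drops to a single bond. O3 stays attached to N8, and the drawn product carries no formal charges.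

One group is changed, and it sits directly on C2, the carbon whose bond to N8 breaks. The 4-bromophenyl member has a benzene ring there, with bromine para to C2; the isopropyl member has a branched three-carbon alkyl group. C2 is a stereocentre in each starting molecule and is no longer one in the product. Each product has an open-chain core: a dimethylamino group on O3, O3 on the methylene carbon C4, and a trans double bond between C5 and C2, with the changed group on C2.

All barriers here are electronic energies from one level, B3LYP-D3(BJ)/def2-SVP; no structure is optimised anew in the solvent model: the geometries are the gas-phase ones; two barriers that lie 1.0 kcal/mol or less apart count as too close to call; the zero of both barriers is the reactant at its lowest located minimum.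

The 4-bromophenyl member's barrier stands at 6.2 kcal/mol and the isopropyl member's at 10.8 kcal/mol in the gas phase, a gap of 4.6 kcal/mol with the 4-bromophenyl member as the lower.

The barriers in a conductor-like polarizable continuum model of toluene are 7.3 kcal/mol for the 4-bromophenyl member and 12.4 kcal/mol for the isopropyl member; between the two lies a gap of 5.1 kcal/mol, the 4-bromophenyl member being the lower.

From the gas phase to the conductor-like model of toluene the 4-bromophenyl member's barrier moves by +1.1 kcal/mol and the isopropyl member's by +1.6 kcal/mol; with its sign, as the isopropyl member's barrier less the 4-bromophenyl member's, the gap reads +4.6 kcal/mol and then +5.1 kcal/mol: a move of 0.5 kcal/mol.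

Taking the counted pairs of the class together, 128 pairs of 81 reactions, a single barrier moves by a median of 2.4 kcal/mol, the gap of a pair by a median of 0.5 kcal/mol, signs left aside; eight of ten gaps stay within 0.8 kcal/mol; where the gap is called in the gas phase, in 64 pairs, the order holds in the conductor-like model of toluene in 60, turns in none and is too close to call in 4; the class's count takes in this pair too.

Should a further pair of this class come up, the gap in the gas phase carries over to the conductor-like model of toluene as it is, within 0.8 kcal/mol in eight cases of ten; against a gap's 0.5 kcal/mol, a barrier's own median move is 2.4 kcal/mol: twice as much or more; these numbers leave aside how near the continuum model comes to the truth.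

With 0.5 kcal/mol, the move of this pair's gap lies within the allowance of 0.8 kcal/mol; the pair's order holds: the 4-bromophenyl member has the lower barrier in the gas phase and in the conductor-like model of toluene.

How often such an estimate holds was counted on some computed cases of the class; for further cases it may hold less often.

The gas-phase barriers are better taken from ωB97M-V/def2-TZVP, which on the same geometries gives 15.3 kcal/mol for the 4-bromophenyl member and 20.1 kcal/mol for the isopropyl member.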